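`Br[c:1]1[cH:7][cH:2]o[cH:9]1.N#C/[CH:4]=[CH:5]/C(F)(F)F`

Let us start with what we can draw on the board. Our furan is `Br[c:1]1[cH:7][cH:2]o[cH:9]1`, with bromine on C1 and the ring oxygen between C2 and C9. Its partner is an alkene with a cyano group on C4. The group we vary sits on C5: trifluoromethyl in `N#C/[CH:4]=[CH:5]/C(F)(F)F`, methoxy in `CO/[CH:5]=[CH:4]/C#N`. Two bonds form, C2-C5 and C9-C4, so the varied group stands directly on an atom that gains a new bond. In both members the reacting atoms form a ring of six atoms in an exo transition state.

From the structures, one would expect the furan oxygen to push electron density into the ring, and the furan should then donate into the empty orbital of the alkene. The forecaster reasoned that the lower that orbital lies, the cheaper the transition state would be. In the methoxy member the forecaster expected the oxygen lone pair to flow back into the double bond and raise that orbital. The trifluoromethyl group should instead pull along with the cyano group, and the orbital should sink further. The forecaster expected the trifluoromethyl member to have the lower barrier, and it guessed a definite size for the gap.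

For the energies we use one convention: the level is ωB97M-V/def2-TZVP//B3LYP-D3(BJ)/def2-SVP in the gas phase and the energies are given in electronic energy, unless something else is named; a barrier is counted from the separated molecules. The blind forecast that the trifluoromethyl member would have the lower barrier holds: the barrier in electronic energy above the separated molecules at ωB97M-V/def2-TZVP//B3LYP-D3(BJ)/def2-SVP in the gas phase for the methoxy member, 26.3 kcal/mol, is higher than that for the trifluoromethyl member, 14.2 kcal/mol. On the size of the gap, the blind forecast of 4.0 kcal/mol for the gap by which the trifluoromethyl member would lie below the other, both barriers taken in electronic energy above the separated molecules at ωB97M-V/def2-TZVP//B3LYP-D3(BJ)/def2-SVP in the gas phase, came out 8.1 kcal/mol too small. With the methoxy group on C5 in place of the trifluoromethyl group, the barrier in electronic energy above the separated molecules at ωB97M-V/def2-TZVP//B3LYP-D3(BJ)/def2-SVP in the gas phase of the methoxy member lies 12.1 kcal/mol above that of the trifluoromethyl member.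

Now we walk over to the transition states. The varied group stands on C5. The bond to ask about now is C2-C5. In the optimised structures, C2-C5 at the transition state of the methoxy member, 1.99 Å, is shorter than that bond at the transition state of the trifluoromethyl member, 2.03 Å. We move along to the carbon with the cyano group, where C9-C4 at the transition state of the trifluoromethyl member, 2.23 Å, is longer than that bond at the transition state of the methoxy member, 2.17 Å. Each member also has its own pair of distances for us to compare. Here C2-C5 at the transition state of the trifluoromethyl member, 2.03 Å, is shorter than C9-C4, 2.23 Å, and C2-C5 at the transition state of the methoxy member, 1.99 Å, is shorter than C9-C4, 2.17 Å.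

Next we ask how far the bonds have come, and here bond orders are Wiberg bond orders in the IAO basis, at B3LYP-D3(BJ)/def2-SVP. The two members are about the same in the mean share of their change in bond order that the two forming bonds have made and the synchronicity, all at the transition state. The transition state is central in both members.

Where does the step end? The reaction energy in electronic energy between the separate, relaxed molecules of the two sides at ωB97M-V/def2-TZVP//B3LYP-D3(BJ)/def2-SVP in the gas phase for the methoxy member, -10.0 kcal/mol, is higher than that for the trifluoromethyl member, -18.6 kcal/mol. Finally, we put the two barriers on the board once more: the barrier in electronic energy above the separated molecules at B3LYP-D3(BJ)/def2-SVP in the gas phase for the trifluoromethyl member, 10.9 kcal/mol, is lower than that for the methoxy member, 23.8 kcal/mol.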